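Read as drawn, the groups at the reacting atoms are all in view in `[BH3-:8][NH3+:9].CN(C)c1ccc([CH:2]=[O:1])cc1>>[BH2:8][NH2:9].CN(C)c1ccc([CH2:2][OH:1])cc1`. As drawn, from left to right, this step is a transfer of two hydrogens from an amine borane to a carbonyl group. The left side holds two molecules. In ammonia borane, `[BH3-:8][NH3+:9]`, B8 and N9 are bonded to each other; B8 carries three hydrogens, H8 among them, and a formal negative charge, and N9 carries three hydrogens, H9 among them, and a formal positive charge. The other molecule, the aldehyde `CN(C)c1ccc([CH:2]=[O:1])cc1`, has a benzene ring with two groups para to one another: a dimethylamino group and a formyl group. C2 is the formyl carbon, bonded to the ring, to one hydrogen and, by a double bond, to O1. On the right stand `[BH2:8][NH2:9]`, in which B8 and N9 each keep two hydrogens and neither bears a formal charge, and the alcohol `CN(C)c1ccc([CH2:2][OH:1])cc1`. H8 passes from B8 to C2: H8-C2 forms and B8-H8 breaks. H9 passes from N9 to O1: H9-O1 forms and H9-N9 breaks. C2-O1 drops to a single bond, and O1 is now a hydroxyl oxygen on C2, a carbon that carries two hydrogens and the ring. The geometries come from B3LYP-D3(BJ)/def2-SVP and stay the same at both levels; electronic energies in the gas phase are used throughout; a reaction energy is the difference between the separate, relaxed molecules of the two sides. The reaction energy of this step is -19.6 kcal/mol at M06-2X/def2-TZVP, -17.6 kcal/mol at ωB97M-V/def2-TZVP; the shift is +2.0 kcal/mol. Among the 296 steps counted for this class, the median shift is +2.3 kcal/mol, with eight of ten between +2.0 kcal/mol and +2.7 kcal/mol; this step is among those counted and lies at the lower end of that span. On a further step of the class, its reaction energy at M06-2X/def2-TZVP plus 2.3 kcal/mol stands for the one at ωB97M-V/def2-TZVP, allowing 0.4 kcal/mol, that span's farthest reach from its median; what the margin covers is the shift's spread among the counted steps, not the error of either level. Applied to this step, the rule turns -19.6 kcal/mol into -17.3 kcal/mol (plus 2.3 kcal/mol); the calculation at ωB97M-V/def2-TZVP has -17.6 kcal/mol; the difference, 0.3 kcal/mol, is inside the margin.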